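Start from the drawn structures: `CC[C@@H]([CH:1]=[CH2:9])O[C@H]1[C@H](NC(=O)C)[C@@H](N)CC(C(=O)O)=C1.c1c(ccc([C:6]#[N+:8][O-:7])c1)F>>Fc1ccc(cc1)[C:6]1[CH2:9][C@H:1]([O:7][N:8]=1)[C@H](CC)O[C@@H]1C=C(C(=O)O)C[C@H](N)[C@H]1NC(=O)C`. The reaction is a cycloaddition of a nitrile oxide to a terminal alkene.

On the left, C1 and C9 are the two alkene carbons. C9 is the terminal methylene, and C1 carries the secondary carbon with the ethyl group and the ether oxygen to the ring. That ring also holds the carboxylic acid, the amine and the amide group. In the fluorophenyl nitrile oxide, C6 bears the aryl ring and is drawn triple-bonded to N8, and N8 bears O7. On the right, C9-C6 and C1-O7 form, C9-C1 becomes a single bond, and C6-N8 is drawn as a double bond. The product carries a new five-membered ring with the fluorophenyl group on it.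

Forecast first. The forecaster saw the drawings, the bonds that change, the method and the questions, and no number. The forecaster judged the alkene to be unactivated. It expected the bending of the nitrile oxide at carbon and nitrogen to be the main cost of the barrier. It reasoned that the energy released by forming two sigma bonds should make the transition state fairly early. Both forming bonds should then be long. The forecaster expected C9-C6 to be the shorter of the pair, with carbon-carbon bonding at the open terminus ahead of the oxygen end. It thought O7 would approach the internal carbon C1 and that this bond would be looser at that stage.

For the energy, the forecaster reasoned that lost association energy would add to the barrier. It pictured the amine, amide and carboxylic acid groups holding the nitrile oxide close in the reactants. It expected some of that contact to be lost at the transition state, and it expected this to push the barrier upward.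

Now the calculation. The energies and structures come from the neural network potential OrbMol v2. The potential was built to copy ωB97M-V with def2-TZVPD. A small network taught on similar steps at the potential's target DFT level corrected geometries and energies alike. The zero is the partners' complex, with gas-phase electronic energy.

The climb comes out as an activation barrier of 23.1 kcal/mol. The blind forecast of 14.0 kcal/mol for the barrier lies 9.1 kcal/mol under the calculated value. Across the whole step, the computation gives a -40.4 kcal/mol reaction energy, from start to end of the path. The barrier counts from one conformer and arrangement of the partners, and a lower one is not ruled out.

Next, the bonds. GFN2-xTB gave the Wiberg bond orders and the charges. The saddle point itself carries a bond order of 1.70 for C9-C1 at the transition state, a bond order of 2.08 for C6-N8 and a bond order of 1.36 for N8-O7. Between the partners, the substrate has given up electron density at the saddle point, and the fluorophenyl nitrile oxide has taken up electron density at the transition state.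

Take the carbon-carbon side. The optimised saddle point shows a bond order of 0.25 for C9-C6 at the saddle and a C9-C6 distance of 2.19 Å in the transition state. The guess of 2.25 Å for C9-C6 is 0.06 Å longer than the calculated value. The product has C9-C6 at 1.51 Å at the end of the path.

Over on the oxygen side, the product has a C1-O7 length of 1.45 Å at the product end of the path. The saddle point shows a bond order of 0.17 for C1-O7 in the transition state and a C1-O7 distance of 2.31 Å at the transition state. The guess of 2.42 Å for C1-O7 is 0.11 Å longer than the calculated value. Not drawn is a hydrogen bond at all three points, from a hydrogen on nitrogen to O7.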